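`Br[C:3]#[N+:5][O-:4].CO[C:8]1=[CH:6]CCCC1=O`

Start with what the drawing shows at the reacting atoms. C8 carries a methoxy group and sits beside a ketone carbonyl carbon, while its double-bond partner C6 carries one hydrogen and a ring methylene group. In the other molecule, C3 carries a bromine atom, N5 stands between C3 and O4 with a formal positive charge, and O4 is the chain end with a formal negative charge.

The small partner, `Br[C:3]#[N+:5][O-:4]`, has four heavy atoms in a row: bromine, C3, N5 and O4, with a triple bond between C3 and N5. The other partner, `CO[C:8]1=[CH:6]CCCC1=O`, is a six-membered ring ketone. Going round its ring from C8, you meet the carbonyl carbon, three methylene groups and C6, and then you are back at C8. The one carbon-carbon double bond of the ring joins C6 and C8.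

In this step the two ends of the small molecule add across that ring double bond. C3-C6 forms as a new bond and O4-C8 forms as a new bond, in the same step. C6-C8 drops to a single bond, and C3-N5 drops to a double bond. N5 and O4 stay joined, and both formal charges are gone from the drawn product.

The product, `CO[C@@:8]12C(=O)CCC[C@@H:6]1[C:3](Br)=[N:5][O:4]2`, has two rings that share the carbons C6 and C8: the original six-membered ring and a new five-membered ring made of C3, N5, O4, C8 and C6. The bromine stays on C3, which is now the carbon of the double bond in the new ring. The methoxy group stays on C8, so that carbon now bears two oxygens, the methoxy oxygen and O4, along with the carbonyl carbon and C6. C6 keeps its hydrogen and its ring methylene group, and the ketone stays in the six-membered ring. C6 and C8 are both drawn as stereocentres.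

A card of this reaction's class is counted over 51 reactions that we have computed ourselves, each with a path that joins its two ends; each is, as drawn, a 1,3-dipolar cycloaddition of a nitrile oxide to an alkene; all of them pair a nitrile oxide with a cyclic enone, and vary in the group on the nitrile oxide's carbon and in the group on the double-bond carbon beside the carbonyl carbon of the cyclohexenone. The level is ωB97M-V/def2-TZVP//B3LYP-D3(BJ)/def2-SVP in the gas phase, the energies are electronic, and a barrier counts from the separated molecules. Eight of ten barriers of the card lie between 8.6 kcal/mol and 14.5 kcal/mol; the median is 12.2 kcal/mol. As an estimate for a member left out, the median of the others has a mean absolute error of 2.0 kcal/mol; for 57% of the members it lies within two kcal/mol. The card's estimate for this reaction, made without it, comes to 12.2 kcal/mol. Its calculated barrier is 7.5 kcal/mol. Against the card's middle eight tenths this barrier lies under the span's lower end. At 4.7 kcal/mol too high, the estimate's miss is larger than the card's mean error of 2.0 kcal/mol. At the saddle point, C3-C6 measures 2.12 Å to 2.28 Å in eight of ten of the card's reactions, 2.21 Å by the card's estimate and 2.30 Å in the calculation; O4-C8 measures 2.20 Å to 2.56 Å in eight of ten of the card's reactions, 2.31 Å by the card's estimate and 2.69 Å in the calculation. Judged by how far the bond changes have come, the transition state is early.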